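Student: How high is the barrier of this step, and what becomes of that number when the level of theory changes?

Tutor: Look at the drawing: `O/[CH:5]=[CH:1]\O[CH:3]=[CH2:8].C=[CH:7]N>>C=[C:7](N)[CH:5](O)[CH:1]1O[CH:3]1[CH3:8]`. In `[CH2:8]=[CH:3]O/[CH:1]=[CH:5]\O` a hydroxyl group sits on C5, and C5 is double-bonded to C1. C1 carries the ether oxygen, whose other neighbour is C3, and C3 is double-bonded to the methylene end C8. In `C=[CH:7]N` C7 carries an amino group, a methylene end and the hydrogen H7.

Now read across the arrow. C7-H7 breaks and C8-H7 forms, so H7 passes from C7 to C8, and C8 ends as a methyl group. C5-C7 forms and joins the two molecules. C1-C3 forms, so the ether oxygen stands in a ring of three atoms in the product. C1-C5 drops to a single bond, and so does C3-C8. All of these changes belong to the same step, and at its saddle point the reacting atoms form a ring of six atoms.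

The saddle point and the minima on both sides were optimised at B3LYP-D3(BJ)/def2-SVP, and each other level here is a single point on those geometries. How high does the saddle point lie above the two molecules? What number does each of the other levels give?

Unless something else is named, an energy here is an electronic energy at B3LYP-D3(BJ)/def2-SVP in the gas phase, and a barrier is counted from the separated molecules. On that footing the calculation finds a 54.4 kcal/mol barrier in electronic energy above the separated molecules at B3LYP-D3(BJ)/def2-SVP in the gas phase. Next on these structures comes a 60.8 kcal/mol barrier in electronic energy above the separated molecules at M06-2X/def2-TZVP//B3LYP-D3(BJ)/def2-SVP in the gas phase. For this step, in electronic energy in the gas phase, the change from B3LYP-D3(BJ)/def2-SVP to M06-2X/def2-TZVP//B3LYP-D3(BJ)/def2-SVP raises the barrier, counted from the separated molecules, by 6.5 kcal/mol. The remaining single point yields a 62.5 kcal/mol barrier in electronic energy above the separated molecules at ωB97M-V/def2-TZVP//B3LYP-D3(BJ)/def2-SVP in the gas phase. Set against the geometry's own level, in electronic energy in the gas phase, the change from B3LYP-D3(BJ)/def2-SVP to ωB97M-V/def2-TZVP//B3LYP-D3(BJ)/def2-SVP raises the barrier, counted from the separated molecules, by 8.1 kcal/mol.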